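Let us look first at what is drawn: `O=c1o[cH:6][cH:1][cH:5][cH:4]1.Cc1ccc([CH:8]=[CH2:9])cc1>>Cc1ccc([C@H:8]2[C@@H:4]3C(=O)O[C@@H:6]([CH:1]=[CH:5]3)[CH2:9]2)cc1`. The six-membered ring `O=c1[cH:4][cH:5][cH:1][cH:6]o1` has its carbonyl group next to C4 and its ring oxygen on C6, and C1 and C5 lie between those two ends. The alkene partner has a methylene end, C9, and a substituted carbon, C8. In the 4-methylphenyl member, C8 bears the aryl ring. In the cyanomethyl member, `[CH2:9]=[CH:8]CC#N`, C8 bears the cyanomethyl group, and the rest of the drawing stays the same. Two bonds form, C4-C8 and C6-C9. Along the way C5-C1 rises to a double bond and C4-C5, C1-C6 and C8-C9 drop to single bonds. The one change sits on an atom that gains a bond.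

The forecaster reasoned that the aryl ring would be conjugated with the reacting double bond. It expected that ring to delocalize the charge developing at C8 and to stabilize the transition state. The forecaster thought that the methylene would insulate the cyano group from C8. That group should offer no compensating stabilization and might slightly deactivate the alkene. The forecaster judged the cyanomethyl alkene to be a poorer partner for this ring than the aryl alkene. The forecaster concluded that the 4-methylphenyl member would have the lower barrier, and it guessed a gap typical of aryl against alkyl activation.

Unless the sentence names something else, read every energy as electronic energy at ωB97M-V/def2-TZVP on geometries from B3LYP-D3(BJ)/def2-SVP in the gas phase and every barrier as measured from the separated molecules. Now the two barriers. The blind forecast that the 4-methylphenyl member would have the lower barrier holds: the barrier in electronic energy above the separated molecules at ωB97M-V/def2-TZVP//B3LYP-D3(BJ)/def2-SVP in the gas phase for the cyanomethyl member, 20.2 kcal/mol, is higher than that for the 4-methylphenyl member, 18.0 kcal/mol. Set side by side, the barrier in electronic energy above the separated molecules at ωB97M-V/def2-TZVP//B3LYP-D3(BJ)/def2-SVP in the gas phase of the cyanomethyl member lies 2.2 kcal/mol above that of the 4-methylphenyl member. On the size of the gap, the blind forecast of 3.0 kcal/mol for the gap by which the 4-methylphenyl member would lie below the other, both barriers taken in electronic energy above the separated molecules at ωB97M-V/def2-TZVP//B3LYP-D3(BJ)/def2-SVP in the gas phase, came out 0.8 kcal/mol too large, which counts as a hit.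

We go on to the transition states, and before we ask how far each bond has come, a note on the yardstick: bond orders are Wiberg bond orders in the IAO basis, at B3LYP-D3(BJ)/def2-SVP. The group stands on C8. The bond to ask about next is C4-C8, the one that C8 itself makes. In the optimised structures, C4-C8 at the transition state of the 4-methylphenyl member, 2.51 Å, is longer than that bond at the transition state of the cyanomethyl member, 2.28 Å. The partner bond is C6-C9, at the methylene end. There, C6-C9 at the transition state of the cyanomethyl member, 2.11 Å, is longer than that bond at the transition state of the 4-methylphenyl member, 1.98 Å. At the transition state of the 4-methylphenyl member, C6-C9 is further along than C4-C8, and the transition state of the 4-methylphenyl member is early. Turning to the cyanomethyl member, C4-C8 at the transition state of the cyanomethyl member, 2.28 Å, is longer than C6-C9, 2.11 Å, and the transition state of the cyanomethyl member is central.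

How evenly do the two bonds change? The synchronicity at the transition state of the 4-methylphenyl member, 0.68, is smaller than that at the transition state of the cyanomethyl member, 0.91. And how far have they come between them? The mean share of their change in bond order that the two forming bonds have made at the transition state of the 4-methylphenyl member, 39%, and that at the transition state of the cyanomethyl member, 41%, are about the same. Where each step ends, the reaction energy in electronic energy between the separate, relaxed molecules of the two sides at ωB97M-V/def2-TZVP//B3LYP-D3(BJ)/def2-SVP in the gas phase for the 4-methylphenyl member, -29.1 kcal/mol, is higher than that for the cyanomethyl member, -30.9 kcal/mol. Another pair of barriers belongs here: the barrier in electronic energy above the separated molecules at B3LYP-D3(BJ)/def2-SVP in the gas phase for the cyanomethyl member, 15.8 kcal/mol, is higher than that for the 4-methylphenyl member, 13.3 kcal/mol.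

Which distance at the transition state goes with the barrier in this pair?

In this pair the lower barrier in electronic energy above the separated molecules at ωB97M-V/def2-TZVP//B3LYP-D3(BJ)/def2-SVP in the gas phase goes with the shorter C6-C9 distance at the transition state.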